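The reactant in `N#C[C:8]1=[C:9](C#N)[C@@H:4]2[CH2:7][CH2:11][C@H:6]1[CH:5]=[C:1]2C1CC1>>N#C[c:8]1[c:9](C#N)[cH:4][c:1](C2CC2)[cH:5][cH:6]1.[CH2:7]=[CH2:11]` carries a cyano group on C8, another on C9 and a cyclopropyl group on C1; C9 and C1 are both bonded to C4, and C8 is bonded to C6. The step drawn here, read from left to right, is a retro-Diels-Alder loss of an alkene from a bicyclooctadiene to an arene. C4 and C6 are the two bridgeheads of `N#C[C:9]1=[C:8](C#N)[C@@H:6]2[CH:5]=[C:1](C3CC3)[C@H:4]1[CH2:7][CH2:11]2`, each a ring carbon bearing one hydrogen, and three bridges join them. One bridge consists of C9 and C8, linked by a double bond, each carbon bearing its cyano group. Another consists of C1 and C5, also linked by a double bond; C1 bears the cyclopropyl group and C5 one hydrogen. The third is saturated: C7 and C11 are methylene carbons joined by a single bond, with C7 attached to C4 and C11 attached to C6. Any two of these bridges close a six-membered ring with the bridgeheads. The two bonds that break are C4-C7 and C6-C11, each joining a bridgehead to a methylene carbon. C7 and C11 leave as ethene, `[CH2:7]=[CH2:11]`, and C7-C11 rises to a double bond. The six carbons C4, C9, C8, C6, C5 and C1 remain as the benzene ring of `N#C[c:8]1[cH:6][cH:5][c:1](C2CC2)[cH:4][c:9]1C#N`. C4-C9, C4-C1, C8-C6 and C6-C5, drawn single in the reactant, gain double-bond character, and C9-C8 and C5-C1, drawn double there, become ring bonds of the arene. On this new ring, C4, C5 and C6 each bear one hydrogen, C8 and C9 bear the neighbouring cyano groups, and C1 bears the cyclopropyl group, across the ring from C8. Both barriers are electronic energies in the gas phase, counted from the reactant at its lowest located minimum, on geometries from B3LYP-D3(BJ)/def2-SVP. The barrier of this step: 31.7 kcal/mol at B3LYP-D3(BJ)/def2-SVP; 37.6 kcal/mol at ωB97M-V/def2-TZVP; the move, +5.9 kcal/mol. Eight of ten of the 78 steps of its class computed alike show a move between +6.0 kcal/mol and +8.0 kcal/mol, with a median of +6.8 kcal/mol: this step lies under the lower end of that span. Add the class's median to a barrier at B3LYP-D3(BJ)/def2-SVP: in eight of ten or more of these steps the sum lay within 1.2 kcal/mol of the barrier at ωB97M-V/def2-TZVP; on a next step of the class allow for as much. For this step the sum is 38.5 kcal/mol and the barrier at ωB97M-V/def2-TZVP 37.6 kcal/mol: 0.9 kcal/mol apart, within the allowance.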